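Here is our molecule on the board: `C[O:8][c:4]1ccc(Cl)[cH:10][c:2]1-[c:7]1[c:6]([Cl:1])cc2c(N3CCN(C(=O)c4ccc([N+](=O)[O-])o4)CC3)ncnc2[cH:9]1`. We begin at the far end, where a nitro group sits on a furan ring. A carbonyl carbon joins that furan to a piperazine ring, and the other nitrogen of the piperazine lands on the quinazoline, on the carbon of its ring with the pair of nitrogens. The neural network potential OrbMol v2 supplied energies and geometries. We walk on across the fused benzene ring of the quinazoline until we reach C7. There a single bond, C2-C7, leads out to another benzene ring, which carries a further chlorine on the carbon beside C10. That bond is where our attention stays. The motion is a turn about the bond between two aromatic rings, by way of the flat form. Around C2-C7, C6 bears a chlorine, C9 bears a hydrogen, C4 bears a methoxy group and C10 bears a hydrogen. The drawing leaves several things open, and we list them on the board. Which edge meets which when the rings line up? How far does the twist travel? Which contacts tighten on each edge? Does the bond stretch, and does the angle at C7 open? What does the passage cost, and does the end lie level with the start? We take the shape in order. At the transition state C4 faces C9 and C10 faces C6. In the form it leaves the twist of one ring against the other is about 65°, at the transition state 2°, in the form it reaches about 65°. Where C4 passes C9, O8···H9 closes to 1.91 Å at the saddle. On the edge where C10 faces C6, the closest contact at the transition state is H10···Cl1 at 2.19 Å. C2-C7 runs from 1.49 Å through 1.51 Å in the transition structure to 1.49 Å. The angle C2-C7-C6 moves from 122° through 127° at the saddle point to 122°. The potential imitates ωB97M-V/def2-TZVPD. With the shape on the board, we turn to the energies. Values are gas-phase electronic energy, measured from the starting minimum, where nothing else is named. We write down a climb of 14.9 kcal/mol in electronic energy to the saddle point, and beside it we put a free energy barrier of 15.9 kcal/mol at 298 K (Grimme's treatment of low modes). The path started from one initial conformer. The end lies 1.3 kcal/mol above the start in electronic energy. That leaves a barrier of 13.6 kcal/mol in electronic energy for the way back. In free energy at 298 K the end lies at 1.1 kcal/mol against the start. Only this passage was computed, not the one that brings C4 past C6.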